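I start with the drawing. One member: `C[C:5]([CH3:4])=[C:1](C)[C:7](c1cccc(C(F)(F)F)c1)=[O:8]>>C[C:5](=[CH2:4])/[C:1](C)=[C:7](/c1cccc(C(F)(F)F)c1)[OH:8]`. The other member: `CC(C)[C:7]([C:1](C)=[C:5](C)[CH3:4])=[O:8]>>CC(C)/[C:7](=[C:1](\C)[C:5](C)=[CH2:4])[OH:8]`. I read off the skeleton. C5 carries the methyl carbon C4 and a second methyl group. C5 is double-bonded to C1, and C1 carries a methyl group of its own. C1 is joined to C7, and C7 is the carbonyl carbon with O8 on it. H4 sits on C4.

What has to happen? H4 moves from C4 to O8. H4-C4 breaks and H4-O8 forms. Along the chain, C4-C5 rises to a double bond and C5-C1 drops to a single bond. C1-C7 rises to a double bond and C7-O8 drops to a single bond.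

Now the one change. The varied group stands on C7. It is 3-(trifluoromethyl)phenyl in one member and isopropyl in the other. Neither H4-C4 nor H4-O8 touches C7. C7 is the direct neighbour of O8, the atom that receives H4.

What would one expect from that? The forecaster pictured O8 growing more negative as it took up H4. It reasoned that the aryl ring could share charge developing at C7. It expected the ring to pull density away and mistakenly thought this would make O8 a better acceptor, though losing density makes a carbonyl oxygen a poorer proton acceptor. It expected the isopropyl group to offer none of this. The forecaster thought the ring would stabilize the starting ketone too. It judged that conjugation to be partial because the ring would be twisted. The forecaster concluded that the 3-(trifluoromethyl)phenyl member would have the lower barrier, and it guessed a size for the gap.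

Unless something else is named, barriers are counted from the reactant at its lowest located minimum and given in electronic energy, in the gas phase, at ωB97M-V/def2-TZVP//B3LYP-D3(BJ)/def2-SVP. Concerning the direction, the blind forecast that the 3-(trifluoromethyl)phenyl member would have the lower barrier does not hold: the barrier in electronic energy above the reactant at its lowest located minimum at ωB97M-V/def2-TZVP//B3LYP-D3(BJ)/def2-SVP in the gas phase for the isopropyl member, 29.6 kcal/mol, is lower than that for the 3-(trifluoromethyl)phenyl member, 32.3 kcal/mol. The blind forecast of 1.5 kcal/mol for the gap by which the 3-(trifluoromethyl)phenyl member would lie below the other, both barriers taken in electronic energy above the reactant at its lowest located minimum at ωB97M-V/def2-TZVP//B3LYP-D3(BJ)/def2-SVP in the gas phase, came out 4.2 kcal/mol too large. In the calculation, the barrier in electronic energy above the reactant at its lowest located minimum at ωB97M-V/def2-TZVP//B3LYP-D3(BJ)/def2-SVP in the gas phase of the 3-(trifluoromethyl)phenyl member lies 2.7 kcal/mol above that of the isopropyl member.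

Now the transition states. By bond order is meant the Wiberg bond order in the IAO basis, at B3LYP-D3(BJ)/def2-SVP. How far has H4 moved from C4 toward O8 in each member? I take the aryl member, then the isopropyl member. At the transition state of the 3-(trifluoromethyl)phenyl member, H4-C4 and H4-O8 are about equally far along. At the transition state of the isopropyl member, H4-C4 and H4-O8 are about equally far along. I place the saddle point on the path: the transition state is central in both members. I set the two structures side by side: the two members are about the same in the H4-O8 distance, the H4-C4 distance, the mean share of their change in bond order that the two forming and breaking bonds have made and the synchronicity, all at the transition state.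

Where does the step end? The reaction energy in electronic energy between the reactant and the product, each at its lowest located minimum at ωB97M-V/def2-TZVP//B3LYP-D3(BJ)/def2-SVP in the gas phase for the isopropyl member, 9.9 kcal/mol, and that for the 3-(trifluoromethyl)phenyl member, 10.7 kcal/mol, are about the same.

One check remains on the pair: the barrier in electronic energy above the reactant at its lowest located minimum at B3LYP-D3(BJ)/def2-SVP in the gas phase for the isopropyl member, 26.1 kcal/mol, is lower than that for the 3-(trifluoromethyl)phenyl member, 28.1 kcal/mol.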